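`C[S@@:2]([CH2:6][C:8](c1ccc(F)cc1)=[CH2:9])=[O:1]>>C[S:2][O:1][CH2:9][C:8](c1ccc(F)cc1)=[CH2:6]`

`C[S@:2]([CH2:6][C:8](C=O)=[CH2:9])=[O:1]>>C[S:2][O:1][CH2:9][C:8](C=O)=[CH2:6]`

The two reactions drawn here belong to one class: read from left to right, each is a [2,3]-sigmatropic rearrangement of an allylic sulfoxide or selenoxide (the Mislow-Evans type).

In both reactions the reacting skeleton is the same: a sulfinyl sulfur S2 carrying a methyl group and oxygen O1, joined through the methylene carbon C6 to C8, which is double-bonded to the terminal methylene carbon C9. In both, a new bond C9-O1 forms and C6-S2 breaks. C8-C6 rises to a double bond, C9-C8 drops to a single bond, and S2-O1 drops to a single bond. At the transition state the reacting atoms S2, O1, C9, C8 and C6 form a ring of five atoms. The one group that differs stands on C8. In the 4-fluorophenyl member it is a benzene ring joined to C8 through one ring carbon, with fluorine on the opposite ring carbon; in the formyl member it is an aldehyde group joined through its carbonyl carbon. C8 keeps the same three neighbours throughout and stands next to both C9 and C6, the carbons at which a bond forms and a bond breaks. Each product is an allylic sulfenate ester: the methyl-bearing sulfur S2 is bonded to O1, O1 to C9, and C6 is now the terminal methylene carbon.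

For either member a barrier is the height above the reactant at its lowest located minimum; electronic energy and the gas phase apply to every barrier here; the geometries come from B3LYP-D3(BJ)/def2-SVP for both levels; gaps of 1.0 kcal/mol or less are left uncalled. For the 4-fluorophenyl member the barrier at B3LYP/def2-SVP is 14.3 kcal/mol, for the formyl member it is 13.2 kcal/mol: the two lie 1.1 kcal/mol apart, and the formyl member has the lower barrier. At B3LYP-D3(BJ)/def2-SVP the calculation gives 14.0 kcal/mol for the 4-fluorophenyl member and 13.2 kcal/mol for the formyl member; with 0.8 kcal/mol between the two, the barriers are too close to call. From B3LYP/def2-SVP to B3LYP-D3(BJ)/def2-SVP the 4-fluorophenyl member's barrier moves by -0.3 kcal/mol and the formyl member's by 0.0 kcal/mol: the gap (the formyl member's barrier less the 4-fluorophenyl member's) goes from -1.1 kcal/mol to -0.8 kcal/mol and so moves by 0.3 kcal/mol. Taking the counted pairs of the class together, 131 pairs of 119 reactions, barriers move by 0.7 kcal/mol in the median, gaps by 0.6 kcal/mol, each taken without its sign; in eight of ten pairs the gap moves by 1.4 kcal/mol at most; taken over the 75 pairs whose gap is called at B3LYP/def2-SVP: the same order at B3LYP-D3(BJ)/def2-SVP in 66, the other order in none, too close to call in 9; this pair is one of those counted. Where a further pair of the class comes in, take the gap at B3LYP/def2-SVP as the estimate of the gap at B3LYP-D3(BJ)/def2-SVP, usually to within 1.4 kcal/mol; a single barrier moves further, though by less than twice as much: 0.7 kcal/mol in the median against 0.6 kcal/mol; what is counted is what the change of level does to a pair's gap, not the error of either level. This pair's gap moves by 0.3 kcal/mol, within the allowance of 1.4 kcal/mol; and the order that is called at B3LYP/def2-SVP cannot be called at B3LYP-D3(BJ)/def2-SVP.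

How often such an estimate holds was counted on some computed cases of the class; for further cases it may hold less often.

The def2-SVP basis is too small for the bonds of oxidised sulfur. With the geometries unchanged, a better level, ωB97M-V/def2-TZVP, gives barriers of 24.2 kcal/mol for the formyl member and 26.7 kcal/mol for the 4-fluorophenyl member. By those values the formyl member has the lower barrier.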